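`CO[C:9](C)=[C:7]=O.COCC[CH:1]=[O:4]`

Reading the structures before any energy. Both reactions use the same ketene, `CO[C:9](C)=[C:7]=O`. Its C9 carries a methoxy group and a methyl group, and C7 is the central carbon, double-bonded to C9 and to its own oxygen. The partner is an aldehyde each time, with C1 as the carbonyl carbon and O4 as its oxygen. The whole change, with labels, for the first pair: `CO[C:9](C)=[C:7]=O.COCC[CH:1]=[O:4]>>COCC[C@H:1]1[C@@:9](C)(OC)[C:7](=O)[O:4]1`. C9-C1 is a new bond, and C7-O4 is a new bond. C9-C7 drops to a single bond, and C1-O4 drops to a single bond. Each product is drawn with a four-membered ring.

Now the one change. The methoxymethyl member uses `COCC[CH:1]=[O:4]`, and the 1,3-dioxolan-2-yl member uses `[O:4]=[CH:1]CC1OCCO1`. In both, C1 is joined to a methylene carbon, and the varied group hangs on that methylene. It stands on no atom that gains or loses a bond; it is one carbon away from C1.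

Open questions for me: does a group at that distance change the barrier at all, in which direction, and which of the new bonds does it reach?

What follows is electronic energy at ωB97M-V/def2-TZVP on geometries from B3LYP-D3(BJ)/def2-SVP in the gas phase wherever nothing else is named, with each barrier counted from the separated molecules. For the barrier itself, from the methoxymethyl member to the 1,3-dioxolan-2-yl member the barrier in electronic energy above the separated molecules at ωB97M-V/def2-TZVP//B3LYP-D3(BJ)/def2-SVP in the gas phase goes down by 1.6 kcal/mol, from 21.0 kcal/mol to 19.4 kcal/mol.

On to each transition state. Bond orders are Wiberg bond orders in the IAO basis and charges are IAO charges, at B3LYP-D3(BJ)/def2-SVP. The group is closest to C1, so the bond to ask about next is C9-C1, along with the ketene carbons. On that side, the two members are about the same in the C9-C1 distance, the charge on C9 and the charge on C7, all at the transition state.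

Then the other new bond, from the aldehyde oxygen to the central ketene carbon. Here C7-O4 at the transition state of the methoxymethyl member, 1.55 Å, is shorter than that bond at the transition state of the 1,3-dioxolan-2-yl member, 1.61 Å.

Which of the two new bonds has come further in each member? C7-O4 is further along than C9-C1 at the transition state of the methoxymethyl member, and C7-O4 is further along than C9-C1 at the transition state of the 1,3-dioxolan-2-yl member.

Next, the two aldehyde atoms that carry the reacting carbonyl. The charge on C1 at the transition state of the methoxymethyl member, 0.20 e, is more negative than that at the transition state of the 1,3-dioxolan-2-yl member, 0.23 e. At the oxygen end we have O4 with a charge of -0.30 e at the transition state of the methoxymethyl member and O4 with a charge of -0.32 e at the transition state of the 1,3-dioxolan-2-yl member.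

Where does the saddle point stand along the path? The transition state is central in both members.

And where does the step end? For the ring products, the reaction energy in electronic energy between the separate, relaxed molecules of the two sides at ωB97M-V/def2-TZVP//B3LYP-D3(BJ)/def2-SVP in the gas phase for the methoxymethyl member, -44.8 kcal/mol, and that for the 1,3-dioxolan-2-yl member, -44.6 kcal/mol, are about the same.

Does the C7-O4 distance at the transition state go along with the barrier here?

In this pair the lower barrier in electronic energy above the separated molecules at ωB97M-V/def2-TZVP//B3LYP-D3(BJ)/def2-SVP in the gas phase goes with the longer C7-O4 distance at the transition state.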